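The drawing `[CH:5]#[N+:8][S-:9].C1C[C:4](=[O:7])CCO1>>C1C[C:4]2(CCO1)[CH:5]=[N:8][S:9][O:7]2` puts one hydrogen on C5, along with a triple bond to N8. N8 bears the positive formal charge, and S9, bonded to N8, bears the negative one. In `[O:7]=[C:4]1CCOCC1` the carbonyl carbon C4 stands between two methylene groups, and the six-membered ring also holds an ether oxygen, with two methylene groups between it and C4 on either side.

On the right of the arrow, C5-C4 and S9-O7 are new bonds. A five-membered ring of C4, C5, N8, S9 and O7 closes, and C4 belongs to both rings of the product. C4-O7 drops to a single bond, and C5-N8 is drawn double. As drawn, from left to right, this step is a 1,3-dipolar cycloaddition of a nitrile sulfide to a carbonyl group. This way round is one of two ways in which these two partners could add; calculation alone does not settle which way such partners take in an experiment.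

The saddle point of this step and the minima on both sides were optimised at B3LYP-D3(BJ)/def2-SVP, and every other level is a single point on those geometries. How far does the barrier of this one saddle point differ from level to level? The level is B3LYP-D3(BJ)/def2-SVP in the gas phase, the energies are given in electronic energy and a barrier is counted from the separated molecules, unless something else is named.

Start with a change of basis set alone: with B3LYP-D3(BJ)/def2-SVP as the reference, B3LYP-D3(BJ)/6-31G(d)//B3LYP-D3(BJ)/def2-SVP moves the barrier, counted from the separated molecules, by no more than 0.3 kcal/mol, in electronic energy in the gas phase: the two values count as about the same. The next level brings another functional and another basis set: with B3LYP-D3(BJ)/def2-SVP as the reference, PBE0-D3(BJ)/def2-TZVP//B3LYP-D3(BJ)/def2-SVP moves the barrier, counted from the separated molecules, by no more than 0.6 kcal/mol, in electronic energy in the gas phase: the two values count as about the same. The last level brings a third functional on that same basis set: with B3LYP-D3(BJ)/def2-SVP as the reference, ωB97X-D/def2-TZVP//B3LYP-D3(BJ)/def2-SVP gives a barrier, counted from the separated molecules, that is 6.4 kcal/mol higher, in electronic energy in the gas phase.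

And how high are the barriers themselves? On the geometries optimised at B3LYP-D3(BJ)/def2-SVP, the saddle point's and those of the minima on both sides, the barrier in electronic energy above the separated molecules in the gas phase comes to 15.7 kcal/mol at B3LYP-D3(BJ)/def2-SVP, 15.4 kcal/mol at B3LYP-D3(BJ)/6-31G(d), 16.3 kcal/mol at PBE0-D3(BJ)/def2-TZVP and 22.1 kcal/mol at ωB97X-D/def2-TZVP.

What separates the two sides of the step at each of these levels? The calculation arrives at a reaction energy that comes to -16.6 kcal/mol in electronic energy between the separate, relaxed molecules of the two sides at B3LYP-D3(BJ)/def2-SVP in the gas phase. Next comes a reaction energy that comes to -18.4 kcal/mol in electronic energy between the separate, relaxed molecules of the two sides at B3LYP-D3(BJ)/6-31G(d)//B3LYP-D3(BJ)/def2-SVP in the gas phase. After it stands a reaction energy that comes to -25.9 kcal/mol in electronic energy between the separate, relaxed molecules of the two sides at PBE0-D3(BJ)/def2-TZVP//B3LYP-D3(BJ)/def2-SVP in the gas phase. The last value is a reaction energy that comes to -21.9 kcal/mol in electronic energy between the separate, relaxed molecules of the two sides at ωB97X-D/def2-TZVP//B3LYP-D3(BJ)/def2-SVP in the gas phase.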